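The ketene `CS[CH:1]=[C:8]=O` carries a methylthio group on C1, and C1 is double-bonded to C8, which holds the ketene oxygen. In the aldehyde `COC(=O)OC[CH:6]=[O:2]`, the carbonyl carbon C6 bears a methylene group that leads through oxygen to a methyl carbonate, and O2 is the carbonyl oxygen. Two bonds form, C1-C6 and C8-O2, while C1-C8 and C6-O2 each drop to a single bond. The product `COC(=O)OC[C@H]1OC(=O)[C@H]1SC` is a four-membered lactone.

The forecaster reasoned that the methylthio group would make C1 more nucleophilic, but that it would also stabilise the ketene itself. The forecaster thought that the carbonate-bearing methylene should make C6 more electrophilic and O2 less nucleophilic. The forecaster judged that these effects should roughly cancel, and that the barrier should stay near that of a generic uncatalysed ketene and aldehyde pairing. The forecaster reasoned that trading two pi bonds for two sigma bonds should be strongly favourable. The forecaster thought that the four-membered ring should take back part of that gain, and that the ketene should give up some of its stabilisation on reacting.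

For the numbers that follow, energies are given in electronic energy at ωB97M-V/def2-TZVP//B3LYP-D3(BJ)/def2-SVP in the gas phase, unless something else is named, and a barrier is counted from the separated molecules. The calculation arrives at a 23.4 kcal/mol barrier in electronic energy above the separated molecules at ωB97M-V/def2-TZVP//B3LYP-D3(BJ)/def2-SVP in the gas phase. On the climb itself, the blind forecast of 33.0 kcal/mol for the barrier in electronic energy above the separated molecules at ωB97M-V/def2-TZVP//B3LYP-D3(BJ)/def2-SVP in the gas phase was 9.6 kcal/mol too high. For the step as a whole, the computed figure is a -32.0 kcal/mol reaction energy in electronic energy between the separate, relaxed molecules of the two sides at ωB97M-V/def2-TZVP//B3LYP-D3(BJ)/def2-SVP in the gas phase. The blind forecast of -22.0 kcal/mol for the reaction energy in electronic energy between the separate, relaxed molecules of the two sides at ωB97M-V/def2-TZVP//B3LYP-D3(BJ)/def2-SVP in the gas phase was 10.0 kcal/mol too high.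

What the barrier is called depends on the kind of energy quoted. Zero-point energy enters next, with a 24.9 kcal/mol barrier in electronic energy with zero-point energy above the separated molecules at ωB97M-V/def2-TZVP//B3LYP-D3(BJ)/def2-SVP in the gas phase. Enthalpy brings a 24.3 kcal/mol barrier in enthalpy above the separated molecules at ωB97M-V/def2-TZVP//B3LYP-D3(BJ)/def2-SVP in the gas phase. Free energy with every vibration treated as harmonic gives a 37.9 kcal/mol barrier in free energy (harmonic, 1 atm) above the separated molecules at ωB97M-V/def2-TZVP//B3LYP-D3(BJ)/def2-SVP in the gas phase.

The treatment of low modes after Grimme gives each vibration an entropy between that of a harmonic oscillator and that of a free rotor, closer to the rotor the softer the vibration, while zero-point energy and enthalpy stay harmonic. That treatment gives a 38.9 kcal/mol barrier in free energy (low modes after Grimme, 1 atm) above the separated molecules at ωB97M-V/def2-TZVP//B3LYP-D3(BJ)/def2-SVP in the gas phase. With the other standard state, the harmonic treatment gives a 36.0 kcal/mol barrier in free energy (harmonic, 1 M) above the separated molecules at ωB97M-V/def2-TZVP//B3LYP-D3(BJ)/def2-SVP in the gas phase, and the treatment after Grimme gives a 37.0 kcal/mol barrier in free energy (low modes after Grimme, 1 M) above the separated molecules at ωB97M-V/def2-TZVP//B3LYP-D3(BJ)/def2-SVP in the gas phase.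

The same geometries can also be taken across levels of theory. Side by side, on the geometries optimised at B3LYP-D3(BJ)/def2-SVP, the saddle point's and those of the minima on both sides, the barrier in electronic energy above the separated molecules in the gas phase comes to 15.5 kcal/mol at B3LYP-D3(BJ)/def2-SVP, 20.0 kcal/mol at B3LYP-D3(BJ)/def2-TZVP, 23.3 kcal/mol at M06-2X/6-311+G(d,p) and 23.4 kcal/mol at ωB97M-V/def2-TZVP. Set against B3LYP-D3(BJ)/def2-SVP, B3LYP-D3(BJ)/def2-TZVP//B3LYP-D3(BJ)/def2-SVP raises the barrier, counted from the separated molecules, by 4.5 kcal/mol, both in electronic energy in the gas phase. In the same comparison, set against B3LYP-D3(BJ)/def2-SVP, M06-2X/6-311+G(d,p)//B3LYP-D3(BJ)/def2-SVP raises the barrier, counted from the separated molecules, by 7.9 kcal/mol, both in electronic energy in the gas phase.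

Solvent enters last. Going from the gas phase to a conductor-like polarizable continuum model of acetonitrile at B3LYP-D3(BJ)/def2-SVP, in electronic energy, raises the barrier, counted from the separated molecules, by 3.0 kcal/mol, and going from the gas phase to the SMD (solvation model based on density) continuum model of acetonitrile at B3LYP-D3(BJ)/def2-SVP, in electronic energy, raises the barrier, counted from the separated molecules, by 2.5 kcal/mol. Going from the gas phase to a conductor-like polarizable continuum model of toluene at B3LYP-D3(BJ)/def2-SVP, in electronic energy, raises the barrier, counted from the separated molecules, by 1.6 kcal/mol, and going from the gas phase to the SMD (solvation model based on density) continuum model of toluene at B3LYP-D3(BJ)/def2-SVP, in electronic energy, raises the barrier, counted from the separated molecules, by 1.6 kcal/mol.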